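The bonds that change in `c1ccc([C@@H]2C[N:7](CCCCN)Cc3c(C)c(C)ccc23)cc1.O=C(NC)[CH2:5][Cl:9]>>CNC(=O)[CH2:5][N@+:7]1(CCCCN)Cc2c(ccc(C)c2C)[C@H](c2ccccc2)C1.[Cl-:9]` are N7-C5, which forms, and C5-Cl9, which breaks. The change drawn is a substitution of halide by a tertiary amine.

In the substrate, a six-membered ring is fused to a benzene ring that bears two adjacent methyl groups, and one saturated carbon of the six-membered ring carries a phenyl group. N7 is a ring atom with three carbon neighbours: two ring methylene carbons and a chain of four methylene groups capped by a primary amino group. The substrate thus holds two nitrogen atoms, and the drawn step engages N7, the tertiary one. C5 is a methylene carbon bonded to Cl9 and to the carbonyl carbon of an amide whose nitrogen bears a methyl group. In the product, N7 has four carbon neighbours and a formal positive charge, and Cl9 stands apart as chloride with a formal negative charge. The product is drawn with a defined configuration at N7 as well as at the carbon bearing the phenyl group. The chain and its amino group are the same on both sides.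

Three atoms take part directly: N7, C5 and Cl9. What angle do they make at the transition state? How long are the forming and the breaking bond there? How far has each bond changed? Which partner gives up charge? And how large is the barrier?

Two reference lengths frame the answer: C5-Cl9 measuring 1.79 Å at the reactant end, and N7-C5 measuring 1.51 Å in the path's last minimum. The calculation places N7-C5 at 2.04 Å and C5-Cl9 at 2.31 Å at the saddle point. The same structure has an angle N7-C5-Cl9 of 168° in the transition structure. For the extent of change, the bond orders are the measure. Here, bond orders (Wiberg) and charges are from GFN2-xTB. The computed structure pairs N7-C5 with a bond order of 0.37 in the transition state and C5-Cl9 with a bond order of 0.49. On the question of charge, the substrate has given up charge at the saddle point, and the chloroacetamide has taken up charge at the saddle point. The last question concerns energy. Here, the measure is gas-phase free energy (low modes treated after Grimme, 1 atm and 298 K), from the complex of the two partners, where nothing else is named. The origin of both energies and geometries is OrbMol v2 (a neural network potential). The climb comes out as a barrier of 28.0 kcal/mol. The barrier comes from a single starting conformer. The potential was trained to match ωB97M-V/def2-TZVPD.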